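A: Begin at the reactant end, with every bond still as drawn. The starting molecule is `CC[N+:9](C)([O-:8])[CH2:6]C`. N9 is a positively charged nitrogen with four substituents: a methyl group, two ethyl groups and the negatively charged oxygen O8. C6 is the methylene carbon of one of the ethyl groups, and it is bonded to N9.

B: And the product?

A: It is `CC[N:9](C)[O:8][CH2:6]C`. There C6 is attached to O8, while O8 is still attached to N9. The formal charges are gone, and N9 carries three substituents.

B: So the ethyl group moves from nitrogen to the neighbouring oxygen. Which bonds change?

A: There are two of them. C6-O8 forms. C6-N9 breaks. The nitrogen-oxygen bond is drawn single on both sides.

B: Then I have three questions. How high is the climb? Where on the path does the transition state lie? And where do the three atoms stand at points on either side of it?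

A: We need conventions for that. For the energies, barriers are counted from the minimum at the reactant end of the path; unless something else is named they are given in electronic energy, in the gas phase, at B3LYP-D3(BJ)/def2-SVP. For the bonding, the bond orders are of Wiberg's kind, in the IAO basis.

B: Fine. Take a point near the start of the stretch and look at C6 between its two partners.

A: 7% into the stretch of the path in which the bonds change, the electronic energy at B3LYP-D3(BJ)/def2-SVP in the gas phase stands at 46.4 kcal/mol above the minimum at the reactant end of the path; C6-O8 is 2.01 Å long (bond order 0.09), C6-N9 is 1.72 Å long (0.77).

B: Next I want the top of the path. Where is it?

A: According to the calculation, the transition state lies at 37% of the stretch of the path in which the bonds change. At that place the migrating carbon has this surrounding: 37% into the stretch of the path in which the bonds change, the electronic energy at B3LYP-D3(BJ)/def2-SVP in the gas phase stands at 57.0 kcal/mol above the minimum at the reactant end of the path; C6-O8 is 1.90 Å long (bond order 0.40), C6-N9 is 1.85 Å long (0.46).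

B: How does that position count on the scale of bond change?

A: Judged by how far the bond changes have come, the transition state is central.

B: Is there any resting place for the ethyl group on the way across?

A: The path runs in one stage.

B: Now each bond by itself. Where does each reach its midpoint?

A: For the bond to oxygen, C6-O8 is half changed at 46% of the stretch of the path in which the bonds change. For the bond to nitrogen, C6-N9 is half changed at 37% of that stretch.

B: Give me the climb as a barrier, and tell me what a second method makes of the same geometries.

A: The path's own top corresponds to a barrier in electronic energy above the minimum at the reactant end of the path at B3LYP-D3(BJ)/def2-SVP in the gas phase that comes to 57.0 kcal/mol. The single-point treatment yields a barrier in electronic energy above the minimum at the reactant end of the path at ωB97M-V/def2-TZVP//B3LYP-D3(BJ)/def2-SVP in the gas phase that comes to 60.1 kcal/mol.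

B: Then move past the top, toward the product end. What to look at there is once more C6, with O8 on one side and N9 on the other.

A: 75% into the stretch of the path in which the bonds change, the electronic energy at B3LYP-D3(BJ)/def2-SVP in the gas phase stands at 41.4 kcal/mol above the minimum at the reactant end of the path; C6-O8 is 1.74 Å long (bond order 0.79), C6-N9 is 1.99 Å long (0.11).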